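The question: how high is the barrier of `CC(=O)/[CH:9]=[N+:5](/C)[O-:3].C[C:7](CO)=[CH2:2]>>CC(=O)[C@H:9]1[N:5](C)[O:3][CH2:2][C@:7]1(C)CO`, and which number does that word stand for? C9 bears an acetyl group and a hydrogen and is double-bonded to N5. N5 bears a methyl group and O3, with a formal plus charge on N5 and a formal minus charge on O3. C7 bears a methyl group and a hydroxymethyl group and is double-bonded to the terminal carbon C2. C9-C7 and O3-C2 form, C9-N5 drops to a single bond, C7-C2 drops to a single bond, and a ring of five atoms closes.

As drawn, from left to right, this step is a 1,3-dipolar cycloaddition of a nitrone to an alkene.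

The transition state is exo, with the acetyl carbonyl group s-trans to the C9-N5 double bond. The forecaster reasoned that the acetyl group on C9 should activate the nitrone. It thought that this would partly offset the cost of forming a quaternary centre at C7. The forecaster reasoned that two sigma bonds in place of a pi bond and the nitrone should release much energy. It thought that lost conjugation of the acetyl group and the ring itself would reduce the gain.

To fix the convention, unless something else is named, barriers are counted from the separated molecules and given in electronic energy, in the gas phase, at ωB97M-V/def2-TZVP//B3LYP-D3(BJ)/def2-SVP. On this footing the calculation gives a barrier of 15.7 kcal/mol in electronic energy above the separated molecules at ωB97M-V/def2-TZVP//B3LYP-D3(BJ)/def2-SVP in the gas phase. As to the height of the saddle point, the blind forecast of 15.0 kcal/mol for the barrier in electronic energy above the separated molecules at ωB97M-V/def2-TZVP//B3LYP-D3(BJ)/def2-SVP in the gas phase was 0.7 kcal/mol too low, which counts as a hit.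

Other kinds of energy give other numbers for this same saddle point. Next in the series stands a barrier of 17.1 kcal/mol in electronic energy with zero-point energy above the separated molecules at ωB97M-V/def2-TZVP//B3LYP-D3(BJ)/def2-SVP in the gas phase. Enthalpy brings a barrier of 16.4 kcal/mol in enthalpy above the separated molecules at ωB97M-V/def2-TZVP//B3LYP-D3(BJ)/def2-SVP in the gas phase.

The free energy of activation is the difference in free energy between the saddle point and the reactants at a stated temperature and standard state. The calculation has a barrier of 30.9 kcal/mol in free energy (harmonic, 1 atm) above the separated molecules at ωB97M-V/def2-TZVP//B3LYP-D3(BJ)/def2-SVP in the gas phase. A change of standard state gives a barrier of 29.0 kcal/mol in free energy (harmonic, 1 M) above the separated molecules at ωB97M-V/def2-TZVP//B3LYP-D3(BJ)/def2-SVP in the gas phase. A different treatment of the low modes gives a barrier of 31.2 kcal/mol in free energy (low modes after Grimme, 1 atm) above the separated molecules at ωB97M-V/def2-TZVP//B3LYP-D3(BJ)/def2-SVP in the gas phase. The final entry, with that treatment and the other standard state, is a barrier of 29.3 kcal/mol in free energy (low modes after Grimme, 1 M) above the separated molecules at ωB97M-V/def2-TZVP//B3LYP-D3(BJ)/def2-SVP in the gas phase.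

Keeping the geometries and varying the level, the barrier in electronic energy above the separated molecules in the gas phase, always with the saddle point and the minima on both sides as optimised at B3LYP-D3(BJ)/def2-SVP, comes to 10.4 kcal/mol at B3LYP-D3(BJ)/def2-SVP, 21.9 kcal/mol at B3LYP/6-31G(d), 16.5 kcal/mol at M06-2X/def2-TZVP, 14.7 kcal/mol at PBE0-D3(BJ)/def2-TZVP and 15.7 kcal/mol at ωB97M-V/def2-TZVP. With B3LYP-D3(BJ)/def2-SVP as the reference, B3LYP/6-31G(d)//B3LYP-D3(BJ)/def2-SVP gives a barrier, counted from the separated molecules, that is 11.5 kcal/mol higher, in electronic energy in the gas phase. In the same comparison, with B3LYP-D3(BJ)/def2-SVP as the reference, M06-2X/def2-TZVP//B3LYP-D3(BJ)/def2-SVP gives a barrier, counted from the separated molecules, that is 6.1 kcal/mol higher, in electronic energy in the gas phase. The third comparison runs alike: with B3LYP-D3(BJ)/def2-SVP as the reference, PBE0-D3(BJ)/def2-TZVP//B3LYP-D3(BJ)/def2-SVP gives a barrier, counted from the separated molecules, that is 4.3 kcal/mol higher, in electronic energy in the gas phase.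

The path has a -24.4 kcal/mol reaction energy in electronic energy between the minima at the two ends of the path at ωB97M-V/def2-TZVP//B3LYP-D3(BJ)/def2-SVP in the gas phase. It also carries a -15.5 kcal/mol reaction energy in electronic energy between the minima at the two ends of the path at B3LYP-D3(BJ)/def2-SVP in the gas phase. The full step shows a -33.0 kcal/mol reaction energy in electronic energy between the separate, relaxed molecules of the two sides at ωB97M-V/def2-TZVP//B3LYP-D3(BJ)/def2-SVP in the gas phase. The blind forecast of -26.0 kcal/mol for the reaction energy in electronic energy between the separate, relaxed molecules of the two sides at ωB97M-V/def2-TZVP//B3LYP-D3(BJ)/def2-SVP in the gas phase was 7.0 kcal/mol too high.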